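Where between `C/C=C/COC(=S)N(C)C` and `C=C[C@H](C)SC(=O)N(C)C` does the saddle point lie, and how high does it stand? With labels on the reacting atoms, the step is `CN(C)[C:3]([O:2][CH2:5]/[CH:4]=[CH:8]/C)=[S:7]>>CN(C)[C:3](=[O:2])[S:7][C@@H:8](C)[CH:4]=[CH2:5]`. The step drawn here, read from left to right, is a [3,3] rearrangement of an O-allylic thiono compound to the S-allylic thiolo compound, drawn as one step. On the left, C3 carries the dimethylamino group, a double bond to S7 and a single bond to O2. O2 is joined to the methylene carbon C5, C5 is joined to C4, and C4 is double-bonded to C8, the carbon that bears the methyl group. On the right, S7 is joined to C8, and C8 bears the methyl group and a vinyl group made of C4 and C5. The dimethylamino group stands on C3 on both sides of the arrow. So S7-C8 forms and O2-C5 breaks. Around these two bonds, C3-O2 rises to a double bond, S7-C3 drops to a single bond, C5-C4 rises to a double bond and C4-C8 drops to a single bond.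

Three questions arise from this drawing. How long are the forming and breaking bonds at the saddle point? Which of the two has come further? Does charge gather on O2 as it parts from C5?

At the saddle point the reacting atoms form a ring of six atoms, in the chair shape, with lengths of 2.62 Å for S7-C8 and 1.91 Å for O2-C5 at the transition state. The two ends of the path have O2-C5 at 1.44 Å at the reactant end of the path and S7-C8 at 1.85 Å at the product end of the path. The charges are IAO charges and the bond orders are of Wiberg's kind, in the IAO basis, at B3LYP-D3(BJ)/def2-SVP. The optimised saddle point has a bond order of 0.28 for S7-C8 at the transition state and a bond order of 0.41 for O2-C5. S7-C8 stands at 29% of its change in bond order, and O2-C5 stands at 54% of its change in bond order. At the transition state, S7-C8 is less advanced than O2-C5. The two forming and breaking bonds have made 41% of their change in bond order on average at the transition state, and the saddle point is central. The path runs in one stage. For the oxygen atom, the calculation places -0.33 e on O2 at the reactant end of the path beside -0.44 e on O2 at the transition state. The sulfur atom has -0.31 e on S7 at the reactant end of the path beside -0.26 e on S7 at the transition state.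

How high, then, is the saddle point? What follows is free energy (low modes after Grimme, 1 atm) at ωB97M-V/def2-TZVP on geometries from B3LYP-D3(BJ)/def2-SVP in the gas phase, with each barrier counted from the reactant at its lowest located minimum, wherever nothing else is named. The calculation arrives at a 30.7 kcal/mol barrier in free energy (low modes after Grimme, 1 atm) above the reactant at its lowest located minimum at ωB97M-V/def2-TZVP//B3LYP-D3(BJ)/def2-SVP in the gas phase. Does a continuum medium change the picture? Going from the gas phase to a conductor-like polarizable continuum model of acetonitrile at B3LYP-D3(BJ)/def2-SVP, in electronic energy, lowers the barrier, counted from the reactant at its lowest located minimum, by 1.6 kcal/mol. Going from the gas phase to a conductor-like polarizable continuum model of toluene at B3LYP-D3(BJ)/def2-SVP, in electronic energy, moves the barrier, counted from the reactant at its lowest located minimum, by 0.9 kcal/mol: the two values count as about the same. Where does the step end? The path closes with a reaction energy that comes to -11.9 kcal/mol in free energy (low modes after Grimme, 1 atm) between the reactant and the product, each at its lowest located minimum at ωB97M-V/def2-TZVP//B3LYP-D3(BJ)/def2-SVP in the gas phase.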